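Two bonds have to be made in `FC(F)(F)[C:3]([CH:4]=[CH2:2])=[CH2:1].O=[N+]([O-])[C:9]1=[CH:8]CCC1>>O=[N+]([O-])[C@:9]12CCC[C@H:8]1[CH2:2][CH:4]=[C:3](C(F)(F)F)[CH2:1]2`: C2-C8 and C1-C9. C3-C1, C2-C4 and C8-C9 each drop to a single bond, and C4-C3 rises to a double bond. The trifluoromethyl group stands on C3 and the nitro group on C9. A six-membered ring closes through C1, C3, C4, C2, C8 and C9, and the five-membered ring that holds C8 and C9 remains. As drawn, from left to right, this step is a Diels-Alder reaction. The ring that holds the reacting double bond sits under the diene's two inner atoms, and the group on that ring's reacting carbon points away from them.

How high is the saddle point of this step? Which kind of energy does that height refer to, and from which zero is it counted? For a first answer, unless something else is named, an energy here is an electronic energy at ωB97M-V/def2-TZVP on geometries from B3LYP-D3(BJ)/def2-SVP in the gas phase and a barrier is counted from the separated molecules. On that footing the calculation gives a 14.9 kcal/mol barrier in electronic energy above the separated molecules at ωB97M-V/def2-TZVP//B3LYP-D3(BJ)/def2-SVP in the gas phase. The next term is zero-point energy, and the step then carries a 16.8 kcal/mol barrier in electronic energy with zero-point energy above the separated molecules at ωB97M-V/def2-TZVP//B3LYP-D3(BJ)/def2-SVP in the gas phase. The enthalpy of activation is the enthalpy of the saddle point minus the enthalpy of the starting point. Here the step carries a 16.0 kcal/mol barrier in enthalpy above the separated molecules at ωB97M-V/def2-TZVP//B3LYP-D3(BJ)/def2-SVP in the gas phase. Free energy comes next, and the harmonic treatment yields a 30.7 kcal/mol barrier in free energy (harmonic, 1 atm) above the separated molecules at ωB97M-V/def2-TZVP//B3LYP-D3(BJ)/def2-SVP in the gas phase. Its molar counterpart is a 28.8 kcal/mol barrier in free energy (harmonic, 1 M) above the separated molecules at ωB97M-V/def2-TZVP//B3LYP-D3(BJ)/def2-SVP in the gas phase. Low modes treated after Grimme give a 31.4 kcal/mol barrier in free energy (low modes after Grimme, 1 atm) above the separated molecules at ωB97M-V/def2-TZVP//B3LYP-D3(BJ)/def2-SVP in the gas phase. With that treatment and the molar standard state, the calculation arrives at a 29.5 kcal/mol barrier in free energy (low modes after Grimme, 1 M) above the separated molecules at ωB97M-V/def2-TZVP//B3LYP-D3(BJ)/def2-SVP in the gas phase.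

From where is each of these counted? So far the zero has been the separated molecules. A second zero is the complex of the two partners, the minimum at the reactant end of the path. Counted from that complex, the step has a 21.8 kcal/mol barrier in electronic energy above the complex of the two partners at ωB97M-V/def2-TZVP//B3LYP-D3(BJ)/def2-SVP in the gas phase. The same zero, with the low-mode treatment and the molar standard state, yields a 24.5 kcal/mol barrier in free energy (low modes after Grimme, 1 M) above the complex of the two partners at ωB97M-V/def2-TZVP//B3LYP-D3(BJ)/def2-SVP in the gas phase. Counted from the complex of the two partners the barrier in electronic energy at B3LYP-D3(BJ)/def2-SVP in the gas phase is 9.6 kcal/mol higher than counted from the separated molecules. Keep basis-set superposition in mind: with a double-zeta basis, partners that sit close use each other's basis functions, so the complex and the saddle point both come out a few kcal/mol too low relative to the separated molecules.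

The path ends at the product `O=[N+]([O-])[C@]12CCC[C@H]1CC=C(C(F)(F)F)C2`, in which the new ring is closed. The step has a -38.4 kcal/mol reaction energy in electronic energy between the minima at the two ends of the path at B3LYP-D3(BJ)/def2-SVP in the gas phase. The path shows a -41.3 kcal/mol reaction energy in electronic energy between the minima at the two ends of the path at ωB97M-V/def2-TZVP//B3LYP-D3(BJ)/def2-SVP in the gas phase.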